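Let us put the reactant on the board as it stands at its own end of the path, every bond still as drawn: `[H]/N=[CH:3]/[C:6](=[C:8](\N)NN)[NH2:4]`. We read it from the left. An imine nitrogen carries a hydrogen and is doubly bonded to C3, which is a carbon with one hydrogen of its own. C3 is singly bonded to C6. C6 bears the amino nitrogen N4 and is doubly bonded to C8. C8 in turn carries an amino group and a hydrazino group.

Now the product beside it: `[H]/N=[CH:3]/[C:8](N)(NN)[C-:6]=[NH2+:4]`. Here the imine carbon C3 is attached to C8, and C8 has four single bonds: to C3, to its amino group, to its hydrazino group and to C6. C6 is left with two neighbours only, C8 and N4, and is drawn with a negative formal charge next to a positively charged N4.

So the bookkeeping is short. C8-C3 forms. C6-C3 breaks. As drawn, C8-C6 drops to a single bond and C6-N4 rises to a double bond. The imine group walks from one carbon to its neighbour, and the three reacting carbons C3, C6 and C8 make up a ring of three atoms at the transition state.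

What do we want to know? How are the two bonds to C3 related along the path: does one change while the other waits, or do they share the work? Where in the stretch of bond changes does the transition state lie? And how high is the climb?

Two conventions go up in the corner of the board. For the bonds, by bond order is meant the Wiberg bond order in the IAO basis, by charge the IAO charge. For the energies, what follows is electronic energy at B3LYP-D3(BJ)/def2-SVP in the gas phase wherever nothing else is named, with each barrier counted from the minimum at the reactant end of the path.

We walk along the path and stop where the migrating carbon C3 has two partners to look at. In the calculation, 26% into the stretch of the path in which the bonds change, the electronic energy at B3LYP-D3(BJ)/def2-SVP in the gas phase stands at 46.2 kcal/mol above the minimum at the reactant end of the path; C8-C3 is 2.06 Å long (bond order 0.16), C6-C3 is 1.54 Å long (1.02).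

From here we keep our eyes on the same two distances and the same two bond orders, and we ask about the sequence. According to the calculation, along the path C8-C3 and C6-C3 change together. The individual marks are there too: C8-C3 is half changed at 56% of the stretch of the path in which the bonds change, and C6-C3 is half changed at 57% of that stretch.

Next question, the location of the top. The calculation finds that the transition state lies at 62% of that stretch.

How high is it there? For the migration of C3 the calculation gives a 65.1 kcal/mol barrier in electronic energy above the minimum at the reactant end of the path at B3LYP-D3(BJ)/def2-SVP in the gas phase. On the same geometries, the second treatment gives a 61.7 kcal/mol barrier in electronic energy above the minimum at the reactant end of the path at ωB97M-V/def2-TZVP//B3LYP-D3(BJ)/def2-SVP in the gas phase.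

What remains is the product end. We look once again at C3 and its two carbon partners, and at what the energy is where the bond changes run out. The calculation finds that 99% into the stretch of the path in which the bonds change, the electronic energy at B3LYP-D3(BJ)/def2-SVP in the gas phase stands at 53.3 kcal/mol above the minimum at the reactant end of the path; C8-C3 is 1.56 Å long (bond order 0.88), C6-C3 is 2.22 Å long (0.07).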